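When my notes say "the barrier" of this step, which number do they mean?

Start with the groups in `N#C[C:6]1=[CH:8]CC[CH:3]=[CH:7]1.C[C:5]#[C:9]C#N>>C[C:5]1=[C:9](C#N)[C@H:3]2CC[C@@H:8]1[C:6](C#N)=[CH:7]2`. In the ring, a cyano group sits on C6, which stands next to the reacting carbon C8. C7 stands next to the other reacting carbon, C3, and carries a hydrogen. C8 and C3 each carry one hydrogen and are linked through two methylene groups. On the alkyne, C5 carries a methyl group and C9 a cyano group.

The step drawn here, read from left to right, is a Diels-Alder reaction with an alkyne as the dienophile.

Two bonds form, C8-C5 and C3-C9. C6-C7 rises to a double bond, C8-C6 and C7-C3 each drop to a single bond, and C5-C9 drops from a triple to a double bond. At the transition state the reacting atoms form a ring of six atoms.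

Now to your question, which splits into three. How high does this saddle point lie? How does the figure move from one kind of energy to the next? And from where is it counted?

We need a convention before any figure: the level is ωB97M-V/def2-TZVP//B3LYP-D3(BJ)/def2-SVP in the gas phase, the energies are given in electronic energy and a barrier is counted from the separated molecules, unless something else is named. On that footing the calculation places the saddle point at a barrier of 22.2 kcal/mol above the separated molecules, in electronic energy at ωB97M-V/def2-TZVP//B3LYP-D3(BJ)/def2-SVP in the gas phase.

Now walk through the kinds of energy, keeping the same saddle point. The next entry is a barrier of 23.6 kcal/mol above the separated molecules, in electronic energy with zero-point energy at ωB97M-V/def2-TZVP//B3LYP-D3(BJ)/def2-SVP in the gas phase. Enthalpy comes with a barrier of 23.1 kcal/mol above the separated molecules, in enthalpy at ωB97M-V/def2-TZVP//B3LYP-D3(BJ)/def2-SVP in the gas phase. Free energy brings a barrier of 35.4 kcal/mol above the separated molecules, in free energy (harmonic, 1 atm) at ωB97M-V/def2-TZVP//B3LYP-D3(BJ)/def2-SVP in the gas phase.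

The treatment of low modes after Grimme gives each vibration an entropy between that of a harmonic oscillator and that of a free rotor, nearer the rotor the softer the vibration, while zero-point energy and enthalpy stay harmonic.

With that treatment the computed value is a barrier of 36.0 kcal/mol above the separated molecules, in free energy (low modes after Grimme, 1 atm) at ωB97M-V/def2-TZVP//B3LYP-D3(BJ)/def2-SVP in the gas phase. A change of standard state is the last entry for this zero. The harmonic route then arrives at a barrier of 33.5 kcal/mol above the separated molecules, in free energy (harmonic, 1 M) at ωB97M-V/def2-TZVP//B3LYP-D3(BJ)/def2-SVP in the gas phase. The route through Grimme's treatment arrives at a barrier of 34.1 kcal/mol above the separated molecules, in free energy (low modes after Grimme, 1 M) at ωB97M-V/def2-TZVP//B3LYP-D3(BJ)/def2-SVP in the gas phase.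

Back to the third question: from where is the climb counted? The saddle point also stands at a barrier of 29.5 kcal/mol above the complex of the two partners, in electronic energy at ωB97M-V/def2-TZVP//B3LYP-D3(BJ)/def2-SVP in the gas phase. In free energy, the same zero brings a barrier of 32.8 kcal/mol above the complex of the two partners, in free energy (harmonic, 1 M) at ωB97M-V/def2-TZVP//B3LYP-D3(BJ)/def2-SVP in the gas phase.

Now look at where the step leads. The path shows a reaction energy of -42.2 kcal/mol between the minima at the two ends of the path, in electronic energy at B3LYP-D3(BJ)/def2-SVP in the gas phase. The step also has a reaction energy of -46.2 kcal/mol between the minima at the two ends of the path, in electronic energy at ωB97M-V/def2-TZVP//B3LYP-D3(BJ)/def2-SVP in the gas phase.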